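What sits on the reacting atoms? In `C[CH:2](C)C.[H]/N=C(\N)[N+:9]#[C-:5]>>[H]/N=C(N)/[N:9]=[CH:5]\[C:2](C)(C)C`, C2 carries three methyl groups and H2. C5 is a terminal carbon with a formal negative charge, bonded only to N9, which has a formal positive charge. N9 is in turn bonded to a carbon that bears an amino group and an imine nitrogen. On the right, H2 and C2 both stand on C5, and the formal charges are gone. What has to change? C5-H2 and C2-C5 form and C2-H2 breaks, all in the same step, and C5-N9 is drawn as a triple bond on the left and a double bond on the right. At the saddle point C2, C5 and H2 form a ring of three atoms, and C5-N9, a bond that changes, lies outside it.

That saddle point and the minima on both sides were optimised at B3LYP-D3(BJ)/def2-SVP in the gas phase; every other level here is a single point on those geometries. Three things need an answer. How high is the barrier at the geometry's own level? What do the other levels give? How far does each stand from the starting number?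

Barriers are counted from the separated molecules; unless something else is named they are given in electronic energy, in the gas phase, at B3LYP-D3(BJ)/def2-SVP. For the level of the geometry, the calculation finds a 57.3 kcal/mol barrier in electronic energy above the separated molecules at B3LYP-D3(BJ)/def2-SVP in the gas phase.

One level gives one number, and a sceptic asks for the others. One single point yields a 67.2 kcal/mol barrier in electronic energy above the separated molecules at M06-2X/def2-TZVP//B3LYP-D3(BJ)/def2-SVP in the gas phase. The remaining single point arrives at a 67.7 kcal/mol barrier in electronic energy above the separated molecules at ωB97M-V/def2-TZVP//B3LYP-D3(BJ)/def2-SVP in the gas phase.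

Now the size of each shift. Taking the levels in the same order, going from B3LYP-D3(BJ)/def2-SVP to M06-2X/def2-TZVP//B3LYP-D3(BJ)/def2-SVP, in electronic energy in the gas phase, raises the barrier, counted from the separated molecules, by 9.9 kcal/mol. Then, going from B3LYP-D3(BJ)/def2-SVP to ωB97M-V/def2-TZVP//B3LYP-D3(BJ)/def2-SVP, in electronic energy in the gas phase, raises the barrier, counted from the separated molecules, by 10.4 kcal/mol.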